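Pair for these notes: the cyclopropyl member, `C[SiH:1](C)[O:6]/[CH:9]=[CH:7]\[CH:3]=[N:8]\C1CC1>>C[SiH:1](C)[N:8](C1CC1)/[CH:3]=[CH:7]\[CH:9]=[O:6]`, and the 1,3-dioxolan-2-yl member, `C[SiH:1](C)[O:6]/[CH:9]=[CH:7]\[CH:3]=[N:8]\C1OCCO1>>C[SiH:1](C)[N:8](C1OCCO1)/[CH:3]=[CH:7]\[CH:9]=[O:6]`. Read from left to right, both reactions drawn here are of one class: each is a 1,5-shift of a silyl group from oxygen to nitrogen.

One change between the two structures: the group on N8. The cyclopropyl member has a cyclopropyl group there, the 1,3-dioxolan-2-yl member a 1,3-dioxolan-2-yl group. Cyclopropyl is a three-membered ring of carbons; 1,3-dioxolan-2-yl is a five-membered ring of three carbons and two oxygens, attached through the carbon between the two oxygens. The rest is drawn alike. Each reactant is an open chain running O6, C9, C7, C3, N8, with one double bond between C9 and C7 and another between C3 and N8. Si1 sits on O6 and carries two methyl groups and a hydrogen. In both reactions N8-Si1 forms and O6-Si1 breaks. Along the chain, C3-C7 rises to a double bond, C9-O6 rises to a double bond, N8-C3 drops to a single bond and C7-C9 drops to a single bond. The varied group therefore sits directly on an atom that gains a bond. Each product is again an open chain: N8 carries silicon and the varied group, and C9 ends as an aldehyde with O6 as its oxygen.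

A barrier means, for both members, the height above the reactant at its lowest located minimum; two barriers that lie 1.0 kcal/mol or less apart count as too close to call; electronic energy and the level B3LYP-D3(BJ)/def2-SVP apply to every barrier here; one set of geometries, from the gas phase, serves both media. In the gas phase one finds a barrier of 6.0 kcal/mol for the cyclopropyl member and of 5.1 kcal/mol for the 1,3-dioxolan-2-yl member, a gap of 0.9 kcal/mol: too close to call. The cyclopropyl member's barrier stands at 7.3 kcal/mol and the 1,3-dioxolan-2-yl member's at 3.9 kcal/mol in a conductor-like polarizable continuum model of acetonitrile; the 1,3-dioxolan-2-yl member's is the lower by 3.4 kcal/mol. The barriers move by +1.3 kcal/mol for the cyclopropyl member and by -1.2 kcal/mol for the 1,3-dioxolan-2-yl member between the gas phase and the conductor-like model of acetonitrile; taken as the 1,3-dioxolan-2-yl member's barrier less the cyclopropyl member's, the gap is -0.9 kcal/mol in the gas phase and -3.4 kcal/mol in the conductor-like model of acetonitrile, a move of 2.5 kcal/mol. For the 64 pairs counted in this class, which 57 reactions make up, a single barrier moves by a median of 1.1 kcal/mol, the gap of a pair by a median of 1.6 kcal/mol, signs left aside; eight of ten gaps stay within 2.4 kcal/mol; the order that is called in the gas phase, in 38 pairs, stands in the conductor-like model of acetonitrile in 30, is turned round in none and is too close to call in 8; this pair is among those counted. As for a further pair of this class, what the gap is in the gas phase serves as the estimate in the conductor-like model of acetonitrile, and eight of ten stay within 2.4 kcal/mol of that; the barriers themselves move no further in this class: 1.1 kcal/mol in the median against 1.6 kcal/mol; these numbers are on the change of medium alone, not on how true the continuum model is. Here the gap moves by 2.5 kcal/mol, which is beyond the allowance of 2.4 kcal/mol; in the gas phase the two are too close to call; in the conductor-like model of acetonitrile the 1,3-dioxolan-2-yl member has the lower barrier.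

How often such an estimate holds was counted on some computed cases of the class; for further cases it may hold less often.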